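`CC(C)/[CH:1]=[S+:6]/[O-:8].C[C:4](C1CC1)=[CH2:7]>>CC(C)[C@@H:1]1[S:6][O:8][CH2:7][C@@:4]1(C)C1CC1`

`CC(C)/[CH:1]=[S+:6]/[O-:8].COC[C:4](C)=[CH2:7]>>COC[C@:4]1(C)[C@@H:1](C(C)C)[S:6][O:8][CH2:7]1`

The two reactions drawn here belong to one class: read from left to right, each is a 1,3-dipolar cycloaddition of a sulfine (a thiocarbonyl oxide) to an alkene.

One group differs between the two structures: the cyclopropyl member has a cyclopropyl ring on C4, and the methoxymethyl member has a methoxymethyl chain there. The sulfine is common to both members. Its C1 carries an isopropyl group and one hydrogen and is doubly bonded to the positively charged S6, which is bonded to the negatively charged O8. Each alkene has a double bond between C4 and the terminal methylene carbon C7, and C4 also carries a methyl group. In both members, C1-C4 forms and O8-C7 forms, two new bonds between the ends of the dipole and the ends of the alkene. C1-S6 drops to a single bond, and C4-C7 drops to a single bond. The varied group is attached directly to C4, an atom of the new bond C1-C4. Each product is a saturated five-membered ring running C1, S6, O8, C7, C4 and back to C1, with no formal charges. In it, C1 keeps the isopropyl group, and C4 is a quaternary carbon with the methyl group and the varied group. C1 and C4 are stereocentres.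

A gap is called only where it is larger than 1.0 kcal/mol; the energies in both media rest on the geometries optimised in the gas phase; both members' barriers are counted from the separated molecules; the barriers are told in electronic energy, all of them at B3LYP-D3(BJ)/def2-SVP.

In the gas phase, the cyclopropyl member has a barrier of 11.8 kcal/mol and the methoxymethyl member one of 9.8 kcal/mol; the gap is 2.0 kcal/mol, and the lower barrier is the methoxymethyl member's.

In a conductor-like polarizable continuum model of acetonitrile the barrier is 14.1 kcal/mol for the cyclopropyl member and 13.5 kcal/mol for the methoxymethyl member: 0.6 kcal/mol apart, and so too close to call.

From the gas phase to the conductor-like model of acetonitrile the cyclopropyl member's barrier moves by +2.3 kcal/mol and the methoxymethyl member's by +3.7 kcal/mol; the gap, the methoxymethyl member's barrier less the cyclopropyl member's, goes from -2.0 kcal/mol to -0.6 kcal/mol: a move of 1.4 kcal/mol.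

For the 436 pairs counted in this class, which 356 reactions make up, the sizes of the moves have these medians: 2.2 kcal/mol for a barrier, 0.7 kcal/mol for a gap; for eight of ten gaps the move is 1.1 kcal/mol or less; where the gap is called in the gas phase, in 297 pairs, the order holds in the conductor-like model of acetonitrile in 252, turns in none and is too close to call in 45; this pair is among those counted.

If a further pair of this class is in question, the gap in the conductor-like model of acetonitrile is usually found within 1.1 kcal/mol of the gap in the gas phase; a barrier by itself moves by 2.2 kcal/mol in the median, at least twice as far as a gap (0.7 kcal/mol); the 1.1 kcal/mol comes from the spread of the gaps' moves and holds nothing of the error of the continuum model.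

This pair's own move of the gap, 1.4 kcal/mol, lies beyond the 1.1 kcal/mol of eight in ten; the order of the two is called in the gas phase and too close to call in the conductor-like model of acetonitrile.

How often such an estimate holds was counted on some computed cases of the class; for further cases it may hold less often.

The def2-SVP basis is too small for the bonds of oxidised sulfur. The gas-phase barriers are better taken from ωB97M-V/def2-TZVP, which on the same geometries gives 23.5 kcal/mol for the cyclopropyl member and 22.2 kcal/mol for the methoxymethyl member.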